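I look at the drawing and nothing else: `C[S:9]C.CC[C@H](C)[CH2:7][Br:1]>>CC[C@H](C)[CH2:7][S+:9](C)C.[Br-:1]`. As drawn, from left to right, this step is a bimolecular alkylation of a sulfide by an alkyl halide to a sulfonium salt. Partner A is `C[S:9]C`, which bears S9, and partner B is `CC[C@H](C)[CH2:7][Br:1]`, which bears Br1 and C7. I read the drawing step by step. S9 carries two methyl groups and no formal charge. C7 is a methylene carbon. It bears Br1 and is joined to a stereocentre that carries a methyl group and an ethyl group. Two neutral molecules go in, and a cation and a bromide anion come out. One bond must form and one must break: S9-C7 forms, and C7-Br1 breaks.

The forecaster reasoned that S9 should attack C7 from the side opposite Br1. It reasoned that the new bond should form as the old one breaks. The forecaster expected C7-Br1 to be stretched past its normal length at the transition state. It expected S9-C7 to be still long there compared with the final bond. The forecaster judged that the displacement would be close to synchronous, and that this would keep the transition state central.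

Then the climb. The forecaster thought that the branching next to C7 would hinder the approach of S9 somewhat. It expected a barrier above that of an unbranched primary bromide. A neutral sulfur partner should also face a taller barrier than an anionic one. Bromide should be a good leaving group, and the long, polarizable carbon-bromine bond should help. The forecaster concluded that these points would combine into one estimate, counted from the complex of the two partners.

I turn to the calculation and take one question at a time. What kind of path is it? The path has a single stage. Its saddle point has a single imaginary frequency of 335i cm-1. What moves in that mode? S9-C7 makes up 54% of the stretching of the two forming and breaking bonds in the imaginary mode, and C7-Br1 makes up 46% of the stretching of the two forming and breaking bonds in the imaginary mode.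

I take the new bond now. The optimised structure has an S9-C7 distance of 1.84 Å at the product end of the path, against an S9-C7 distance of 2.60 Å at the transition state. The forecast of 2.35 Å for S9-C7 is 0.25 Å shorter than the calculated value.

Now the bond that breaks. The calculation has a C7-Br1 distance of 1.99 Å at the reactant end of the path, then a C7-Br1 distance of 2.52 Å at the transition state. The forecast of 2.45 Å for C7-Br1 is 0.07 Å shorter than the calculated value and counts as a hit.

How far have the two bonds come? For that I need a convention: by bond order is meant the Wiberg bond order in the IAO basis, by charge the IAO charge, at B3LYP-D3(BJ)/ma-def2-SVP (with p functions on hydrogen). The saddle point shows S9-C7 with a bond order of 0.31 at the transition state and C7-Br1 with a bond order of 0.48. S9-C7 has made 32% of its change in bond order, and C7-Br1 has made 51% of its change in bond order. The two forming and breaking bonds have made 41% of their change in bond order on average, with a synchronicity of 0.78 at the transition state. On the position of the saddle point, the blind forecast that the transition state would be central holds: the saddle point is central.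

Where does the charge go? I start on the sulfur. The calculation has S9 with a charge of 0.05 e at the reactant end of the path and S9 with a charge of 0.24 e at the transition state. The carbon in the middle of the exchange shows C7 with a charge of -0.24 e at the reactant end of the path and C7 with a charge of -0.11 e at the transition state. The bromine shows Br1 with a charge of -0.15 e at the reactant end of the path and Br1 with a charge of -0.63 e at the transition state. I then count by molecule. Partner A has given up 0.26 e of charge at the transition state, and partner B has taken up 0.26 e of charge at the transition state.

Which pairing of frontier orbitals has the narrower gap? The gap from the HOMO of partner A to the LUMO of partner B at B3LYP-D3(BJ)/ma-def2-SVP (with p functions on hydrogen), 5.7 eV, is smaller than the gap from the HOMO of partner B to the LUMO of partner A at B3LYP-D3(BJ)/ma-def2-SVP (with p functions on hydrogen), 8.1 eV.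

That leaves the energies. Unless something else is named, an energy here is an electronic energy at ωB97M-V/def2-TZVP on geometries from B3LYP-D3(BJ)/ma-def2-SVP (with p functions on hydrogen) in a conductor-like polarizable continuum model of acetonitrile, and a barrier is counted from the complex of the two partners; the geometries were optimised in that medium too. For the step as a whole, the calculation gives a -9.9 kcal/mol reaction energy in electronic energy between the minima at the two ends of the path at ωB97M-V/def2-TZVP//B3LYP-D3(BJ)/ma-def2-SVP (with p functions on hydrogen) in a conductor-like polarizable continuum model of acetonitrile. For the climb to the saddle point, the computed value is a 21.1 kcal/mol barrier in electronic energy above the complex of the two partners at ωB97M-V/def2-TZVP//B3LYP-D3(BJ)/ma-def2-SVP (with p functions on hydrogen) in a conductor-like polarizable continuum model of acetonitrile. The blind forecast of 22.0 kcal/mol for the barrier in electronic energy above the complex of the two partners at ωB97M-V/def2-TZVP//B3LYP-D3(BJ)/ma-def2-SVP (with p functions on hydrogen) in a conductor-like polarizable continuum model of acetonitrile lies 0.9 kcal/mol over the calculated value and counts as a hit.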